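`C[C:2]1=[C:5](c2cccc(C(F)(F)F)c2)[CH2:8][O:4][S@:6](=O)[CH2:7]1`

What has to be made and what has to be broken? Find C7-S6 and C8-O4 in the drawing, the two bonds that have to break: `C[C:2]1=[C:5](c2cccc(C(F)(F)F)c2)[CH2:8][O:4][S@:6](=O)[CH2:7]1>>C[C:2]([C:5](c1cccc(C(F)(F)F)c1)=[CH2:8])=[CH2:7].O=[S:6]=[O:4]`. As drawn, from left to right, this step is a retro-hetero-Diels-Alder loss of sulfur dioxide from a sultine to a diene.

On the left you have one molecule, the sultine `C[C:2]1=[C:5](c2cccc(C(F)(F)F)c2)[CH2:8][O:4][S@:6](=O)[CH2:7]1`. Walk its ring and you meet S6, O4, C8, C5, C2 and C7, six atoms in all, with a carbon-carbon double bond between C2 and C5. S6 carries a further oxygen outside the ring, joined by a double bond, and the drawing gives this sulfur a defined configuration.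

What do you have on the right? Two molecules: the diene `C=C(C)C(=C)c1cccc(C(F)(F)F)c1` and sulfur dioxide `O=S=O`.

Where are the new bonds, then? You find no new link between atoms that stood apart in the sultine; the new bonding lies between atoms that were already neighbours. C7-C2 rises to a double bond, and C5-C8 rises to a double bond. C2-C5 drops to a single bond. O4-S6 rises to a double bond, and that gives the sulfur its second double bond to oxygen.

And what sits at these atoms? C2 bears a methyl group. C5 bears an aryl ring with a trifluoromethyl group in the meta position. C7 and C8 are both methylene carbons: in the sultine, C7 is bonded to sulfur and C8 to oxygen, and in the diene each is a methylene end.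

A reaction energy is the difference between the separate, relaxed molecules of the two sides; the geometries come from B3LYP-D3(BJ)/def2-SVP and stay the same at both levels; the comparison is of electronic energies in the gas phase. At M06-2X/def2-TZVP this step's reaction energy is 11.9 kcal/mol; at ωB97M-V/def2-TZVP it is 10.0 kcal/mol; that is a shift of -1.9 kcal/mol. Within the class, over 326 counted steps, the median shift is -2.0 kcal/mol, with eight of ten between -2.5 kcal/mol and -1.1 kcal/mol; this step is among those counted and lies inside that span. On a further step of the class, the estimate of the reaction energy at ωB97M-V/def2-TZVP is the value at M06-2X/def2-TZVP less 2.0 kcal/mol, with a margin of 0.9 kcal/mol (how far the span above reaches from its median); such a margin covers the move from one level to the other and says nothing of the error left at the second. Worked on this step, 11.9 kcal/mol less 2.0 kcal/mol makes 9.9 kcal/mol; at ωB97M-V/def2-TZVP the calculation gives 10.0 kcal/mol; 0.1 kcal/mol apart, inside the margin.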